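Before I ask about any energy, I look at what sits on the reacting atoms in `O=C1CC[N+:7](=[CH2:5])[N-:8]1.FC(F)(F)c1ccc([C:6]#[CH:3])cc1>>O=C1CC[N:7]2[CH2:5][C:6](c3ccc(C(F)(F)F)cc3)=[CH:3][N:8]12`. In the five-membered ring on the left, N7 carries the formal plus charge and the methylene end C5. Its neighbour N8 carries the formal minus charge and is bonded to the ring's carbonyl carbon. On the alkyne, C6 bears the benzene ring, with the trifluoromethyl group at the opposite ring position, and C3 bears a hydrogen. Reading across the arrow, C5-C6 forms and N8-C3 forms. C5-N7 drops to a single bond, and C6-C3 drops to a double bond. The product has two five-membered rings sharing both nitrogens, and the formal charges are gone.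

As drawn, from left to right, this step is a 1,3-dipolar cycloaddition of an azomethine imine to an alkyne.

The saddle point and the minima on both sides were optimised at B3LYP-D3(BJ)/def2-SVP, and each other level here is a single point on those geometries. A barrier in a paper is always a barrier at some level, so I want to see this one at several. How high is the climb at the geometry's own level? What do two other levels make of this one saddle point?

Barriers are counted from the separated molecules; unless something else is named they are given in electronic energy, in the gas phase, at B3LYP-D3(BJ)/def2-SVP.

I start with B3LYP/6-31G(d), whose name opens like that of the geometry's own level. For this saddle point, with B3LYP-D3(BJ)/def2-SVP as the reference, B3LYP/6-31G(d)//B3LYP-D3(BJ)/def2-SVP gives a barrier, counted from the separated molecules, that is 7.3 kcal/mol higher, in electronic energy in the gas phase. Next comes ωB97X-D/6-311+G(d,p), which has another functional and another basis set. Here, with B3LYP-D3(BJ)/def2-SVP as the reference, ωB97X-D/6-311+G(d,p)//B3LYP-D3(BJ)/def2-SVP gives a barrier, counted from the separated molecules, that is 4.1 kcal/mol higher, in electronic energy in the gas phase.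

Now for the heights themselves: with the saddle point and the minima on both sides kept as optimised at B3LYP-D3(BJ)/def2-SVP, the barrier in electronic energy above the separated molecules in the gas phase comes to 6.0 kcal/mol at B3LYP-D3(BJ)/def2-SVP, 13.3 kcal/mol at B3LYP/6-31G(d) and 10.1 kcal/mol at ωB97X-D/6-311+G(d,p).

What about the far side of the barrier, the finished product against the two starting molecules? The calculation ends with a reaction energy of -62.8 kcal/mol between the separate, relaxed molecules of the two sides, in electronic energy at B3LYP-D3(BJ)/def2-SVP in the gas phase. Beside it stands a reaction energy of -54.5 kcal/mol between the separate, relaxed molecules of the two sides, in electronic energy at B3LYP/6-31G(d)//B3LYP-D3(BJ)/def2-SVP in the gas phase. Then comes a reaction energy of -61.1 kcal/mol between the separate, relaxed molecules of the two sides, in electronic energy at ωB97X-D/6-311+G(d,p)//B3LYP-D3(BJ)/def2-SVP in the gas phase.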